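The bonds to be made and broken are named by their atom labels in the reaction as drawn: `O=[C:1]=[CH2:8].CC[C:9]#[C:2]N(C)C(C)=O>>CC[C:9]1=[C:2](N(C)C(C)=O)[C:1](=O)[CH2:8]1`. As drawn, from left to right, this step is a [2+2] cycloaddition of a ketene with an alkyne to a cyclobutenone.

What is the first molecule? The ketene `O=[C:1]=[CH2:8]` is an open chain of three heavy atoms: oxygen, C1 and C8. C1 carries two double bonds, one to oxygen and one to C8. C8 is a methylene end, with two hydrogens and no other substituent. The molecule is uncharged as drawn.

What is the second molecule? The alkyne `CC[C:9]#[C:2]N(C)C(C)=O` has its triple bond between C9 and C2. C9 bears an ethyl group. C2 bears a nitrogen, and this nitrogen carries a methyl group and an acetyl group, with no hydrogen on it. This molecule is uncharged as drawn too.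

Which atoms become joined? C8-C9 forms, and it links the methylene end of the ketene to the alkyne carbon that bears the ethyl group. C1-C2 forms, and it links the ketene carbon that bears oxygen to the alkyne carbon that bears nitrogen.

What happens to the bonds already present? No bond breaks in this step, and no hydrogen moves. C8-C1 drops to a single bond. C2-C9 drops from a triple bond to a double bond. The carbon-oxygen double bond at C1, the ethyl group and the acetyl group stand outside the list of bonds that change.

What is new in the product? In `CC[C:9]1=[C:2](N(C)C(C)=O)[C:1](=O)[CH2:8]1` a four-membered ring of carbon atoms has closed, with C1 as its ketone carbon, C8 as its methylene, and a ring double bond whose two carbons bear the nitrogen group on C2 and the ethyl group on C9.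

Counted from the separated molecules; in this class two molecules meet at the saddle point; all at B3LYP-D3(BJ)/def2-SVP, geometries and harmonic frequencies too, as ideal gases at 298.15 K and 1 atm each. The Gibbs free energy of activation is the electronic barrier plus the changes in zero-point energy and thermal enthalpy, plus the entropy term, which is minus the temperature times the change in entropy. The barrier goes from 19.9 kcal/mol in electronic energy to 34.4 kcal/mol in free energy: by +14.5 kcal/mol. The entropy term alone comes to +13.7 kcal/mol: at the saddle point two molecules move as one unit, and free motion has turned into vibration. 70 reactions counted for the class: a median correction of +11.9 kcal/mol, four in five between +10.2 kcal/mol and +13.6 kcal/mol; here it lies over that range. Adding 11.9 kcal/mol to the electronic barrier of each of these reactions gave the one in free energy to within 1.7 kcal/mol in at least four cases in five: the margin to keep. Here: 31.8 kcal/mol by the sum, 34.4 kcal/mol by the calculation: 2.6 kcal/mol apart, outside the margin.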